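`Fc1ccc([Se@:8]([CH2:7][CH3:2])=[O:5])cc1>>[CH2:2]=[CH2:7].Fc1ccc([Se:8][OH:5])cc1`

`CC(=O)c1ccc([Se@:8]([CH2:7][CH3:2])=[O:5])cc1>>[CH2:2]=[CH2:7].CC(=O)c1ccc([Se:8][OH:5])cc1`

The two reactions shown share their class: either one, taken from left to right as drawn, is a selenoxide syn elimination.

One change separates the two structures: the substituent on the benzene ring is a fluorine atom in the fluoro member and an acetyl group in the acetyl member. The left-hand side of each reaction is a single molecule, an aryl ethyl selenoxide. Its Se8 carries the ring, O5 through a double bond, and the ethyl chain through C7. C2 is the methyl end of that chain and carries H2. The right-hand side is two molecules in each member. One is ethene, made of C2 and C7. The other has the ring on Se8, O5 on Se8 and the former H2 on O5. The bond changes are the same in both members. H2-O5 forms. H2-C2 breaks, and C7-Se8 breaks. C2-C7 rises to a double bond. The selenium-oxygen bond is drawn double on the left-hand side and single on the right-hand side. On both sides, the changed group sits further off, para to the ring carbon bonded to Se8, three ring bonds away from it. In the acetyl member, the carbonyl carbon of the group is what attaches to that para carbon.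

Which member has the lower, that is the more negative, reaction energy is said only for differences above 1.0 kcal/mol; a reaction energy is, for both members, the difference between the separate, relaxed molecules of the two sides, left-hand side subtracted from right-hand side; the structures of reactants and products were optimised once, at B3LYP-D3(BJ)/def2-SVP, and both levels use them; only the level changes; the reaction energies stay electronic and in the gas phase.

The fluoro member has a reaction energy of 6.3 kcal/mol at B3LYP-D3(BJ)/def2-SVP, the acetyl member one of 5.0 kcal/mol; the difference comes to 1.3 kcal/mol, and the lower value belongs to the acetyl member.

The fluoro member's reaction energy at ωB97M-V/def2-TZVP amounts to 6.1 kcal/mol, the acetyl member's to 5.1 kcal/mol: too close to call, the difference being 1.0 kcal/mol.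

Run the acetyl member's reaction forwards and the fluoro member's backwards, on paper: the energy of that exchange is the acetyl member's reaction energy less the fluoro member's.

The shifts from B3LYP-D3(BJ)/def2-SVP to ωB97M-V/def2-TZVP are -0.2 kcal/mol (the fluoro member) and +0.1 kcal/mol (the acetyl member); the difference between the two changes by 0.3 kcal/mol, from -1.3 kcal/mol to -1.0 kcal/mol.

The count for this class covers 60 pairs built from 61 reactions: this change of level shifts a reaction energy by 0.5 kcal/mol and the difference within a pair by 0.6 kcal/mol, median sizes; in eight pairs out of ten the difference changes by at most 1.5 kcal/mol; 45 pairs can be ranked at B3LYP-D3(BJ)/def2-SVP, and at ωB97M-V/def2-TZVP the ranking is unchanged in 36, reversed in none and lost, as too close, in 9; this pair was itself counted.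

In the case of one more pair from this class, carry the difference at B3LYP-D3(BJ)/def2-SVP over unchanged; eight times out of ten the difference at ωB97M-V/def2-TZVP lies within 1.5 kcal/mol of that; the ranking is kept in 36 of 45 ranked pairs; for a single reaction energy the median shift, 0.5 kcal/mol, is not above the 0.6 kcal/mol by which a difference changes; agreement between the two settings is counted; the accuracy of either level is a separate matter.

Carried over unchanged, this pair's difference would be off by 0.3 kcal/mol, within the 1.5 kcal/mol allowed; at B3LYP-D3(BJ)/def2-SVP the lower reaction energy belongs to the acetyl member; at ωB97M-V/def2-TZVP the call is too close.

How often such an estimate holds was counted on some computed cases of the class; for further cases it may hold less often.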